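On the left stands `C/[N:7]=[CH:5]/[CH:4]=[C:3](/c1ccncc1)[O:9][C:1](C)=O`, with an acetyl group on O9 and a methyl group on N7; on the right stands `C[N:7](/[CH:5]=[CH:4]\[C:3](c1ccncc1)=[O:9])[C:1](C)=O`, with the acetyl group and the methyl group both on N7. As drawn, from left to right, this step is a 1,5-shift of an acyl group from oxygen to nitrogen. The two molecules are neutral isomers. In the reactant, N7 is doubly bonded to C5 and C4 is doubly bonded to C3, with a single bond between C5 and C4; C5 and C4 each carry one hydrogen. N7 is an imine nitrogen, and C3 carries O9 and a six-membered pyridine ring, joined through the ring carbon opposite the ring nitrogen. The reactant is an enol ester at O9, which links C3 to C1, the carbonyl carbon of the acetyl group. In the product, N7 is an amide nitrogen with three carbon neighbours: the methyl carbon, C1 and C5. C3 is a ketone carbon, with O9 as its carbonyl oxygen and the pyridine ring as its substituent beside C4. The five atoms O9, C3, C4, C5 and N7 form the chain that joins the two partners of C1. N7-C1 forms and O9-C1 breaks. Along the chain, N7-C5 drops to a single bond, C5-C4 rises to a double bond, C4-C3 drops to a single bond, and C3-O9 rises to a double bond. O9, bonded to two atoms in the reactant, is bonded to one in the product. Both levels are run on one set of geometries, from B3LYP-D3(BJ)/def2-SVP; by reaction energy is meant the difference between the reactant and the product, each at its lowest located minimum; the comparison is of electronic energies in the gas phase. For this step the calculation gives a reaction energy of -11.9 kcal/mol at B3LYP-D3(BJ)/def2-SVP and of -9.5 kcal/mol at B3LYP-D3(BJ)/def2-TZVP: the reaction energy shifts by +2.4 kcal/mol. Over 156 counted steps of this class, the shift has a median of +1.5 kcal/mol, eight of ten from +0.6 kcal/mol to +2.4 kcal/mol; among those counted, this step lies at the upper end of that span. Given a further step of the class, its reaction energy at B3LYP-D3(BJ)/def2-SVP plus 1.5 kcal/mol stands for the one at B3LYP-D3(BJ)/def2-TZVP, with a margin of 0.9 kcal/mol, as far as that span reaches from the median; such a margin covers the move from one level to the other and says nothing of the error left at the second. Applied to this step, the rule turns -11.9 kcal/mol into -10.4 kcal/mol (plus 1.5 kcal/mol), against -9.5 kcal/mol at B3LYP-D3(BJ)/def2-TZVP, 0.9 kcal/mol away, inside the margin.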